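The cyclopropyl member: `CC(C)/[CH:9]=[S+:1]/[O-:3].C[C:7](C1CC1)=[CH2:2]>>CC(C)[C@H:9]1[S:1][O:3][CH2:2][C@@:7]1(C)C1CC1`. The methoxymethyl member: `CC(C)/[CH:9]=[S+:1]/[O-:3].COC[C:7](C)=[CH2:2]>>COC[C@:7]1(C)[C@H:9](C(C)C)[S:1][O:3][CH2:2]1`. Taken from left to right as drawn, the one reaction is a 1,3-dipolar cycloaddition of a sulfine (a thiocarbonyl oxide) to an alkene and so is the other.

The cyclopropyl member and the methoxymethyl member share one left-hand molecule, the sulfine `CC(C)/[CH:9]=[S+:1]/[O-:3]`: C9 carries an isopropyl group and one hydrogen and is double-bonded to S1, and S1 bears O3, with a formal positive charge on S1 and a formal negative charge on O3. The other left-hand molecule is in each case an alkene, with the terminal methylene carbon C2 double-bonded to C7 and a methyl group on C7. The right-hand side of each reaction is one uncharged molecule, `CC(C)[C@H:9]1[S:1][O:3][CH2:2][C@@:7]1(C)C1CC1` for the cyclopropyl member and `COC[C@@:7]1(C)[CH2:2][O:3][S:1][C@H:9]1C(C)C` for the methoxymethyl member, and it holds a five-membered ring of C9, S1, O3, C2 and C7. Two bonds form in both reactions: C9-C7 and O3-C2. C9-S1 drops to a single bond, and C7-C2 drops to a single bond. The one group that is changed stands on C7, an atom whose bonds change, on both sides. The cyclopropyl member has a cyclopropyl group there, joined through a ring carbon. The methoxymethyl member has a methoxymethyl group there, joined through its methylene carbon, with the group's oxygen one atom away from that carbon. On the left-hand side C7 is an end of the double bond; on the right-hand side it is the ring atom bonded to C9.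

A difference of 1.0 kcal/mol or less is too close to call; above that, the lower reaction energy is the more negative or less positive one; the same structures, those optimised at B3LYP-D3(BJ)/def2-SVP, are used at both levels; for both members the reaction energy is taken between the separate, relaxed molecules of the two sides, right-hand side less left-hand side; the four reaction energies are electronic energies, computed for the gas phase. Taken at B3LYP/def2-SVP, the reaction energy is -27.9 kcal/mol in the cyclopropyl member's case and -30.6 kcal/mol in the methoxymethyl member's: the methoxymethyl member is lower in reaction energy by 2.7 kcal/mol. At B3LYP-D3(BJ)/def2-SVP the reaction energy of the cyclopropyl member is -39.8 kcal/mol and that of the methoxymethyl member -42.3 kcal/mol: a difference of 2.5 kcal/mol, and the methoxymethyl member lies lower. The methoxymethyl member's reaction energy less the cyclopropyl member's equals the energy of an exchange on paper, in which the methoxymethyl member's reaction runs forwards and the cyclopropyl member's backwards. The step from B3LYP/def2-SVP to B3LYP-D3(BJ)/def2-SVP changes the reaction energy of the cyclopropyl member by -11.9 kcal/mol and that of the methoxymethyl member by -11.7 kcal/mol: the difference goes from -2.7 kcal/mol to -2.5 kcal/mol, a change of 0.2 kcal/mol. In this class, where 480 pairs of 376 reactions are counted, the median sizes are 9.4 kcal/mol for the shift of a reaction energy and 0.5 kcal/mol for the change of a difference; in eight pairs out of ten the change stays at 1.2 kcal/mol or less; ranking is possible at B3LYP/def2-SVP for 372 pairs: at B3LYP-D3(BJ)/def2-SVP the ranking comes out the same in 347, opposite in none, too close to call in 25; this pair is part of that count. Looking ahead to the next pair of this class, estimate the difference at B3LYP-D3(BJ)/def2-SVP by the one at B3LYP/def2-SVP; eight times out of ten the two lie within 1.2 kcal/mol; in 347 of the 372 ranked pairs the lower member stays the same; the 0.5 kcal/mol of a difference compares with 9.4 kcal/mol for a reaction energy on its own: at least double; agreement between the two settings is counted; the accuracy of either level is a separate matter. This pair's own difference changes by 0.2 kcal/mol between the two settings, within the rule's 1.2 kcal/mol; the methoxymethyl member stays the lower member, at B3LYP/def2-SVP and at B3LYP-D3(BJ)/def2-SVP.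

How often such an estimate holds was counted on some computed cases of the class; for further cases it may hold less often.

Oxidised sulfur needs a larger basis than def2-SVP. The reaction energies are better taken from ωB97M-V/def2-TZVP, which on the same geometries gives -31.7 kcal/mol for the cyclopropyl member and -32.8 kcal/mol for the methoxymethyl member.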